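The bonds at stake in `CC(C)O[C:8](=[O:6])[N:1](C)[SiH3:7]>>CC(C)O/[C:8]([O:6][SiH3:7])=[N:1]\C` are Si7-N1, which breaks, and Si7-O6, which forms. Those two labels describe one event: the silyl group, Si7 with its three hydrogens, passes from nitrogen to oxygen within a single molecule. No partner comes in and nothing is lost, so the reactant and the product are isomers. The reactant is a carbamate with silicon on its nitrogen. N1 carries three groups: the methyl group, the silyl group and the carbonyl carbon C8. C8 carries N1, the doubly bonded O6 and the oxygen of the isopropoxy group.

The valences at the two ends of the transfer then settle what else has to change. Si7-N1 is lost, so N1 keeps two neighbours, the methyl group and C8, and N1-C8 rises to a double bond. Si7-O6 forms, so O6 has two neighbours, Si7 and C8, and C8-O6 drops to a single bond. C8 keeps the same three neighbours on both sides of the arrow, and Si7 has four bonds on both sides, three to hydrogen and one to the atom that holds it. Neither structure bears a formal charge. The methyl group and the isopropoxy group keep their places on N1 and C8. As drawn, the product has the methyl group on N1 and the silyloxy group on C8 on opposite sides of the N1-C8 double bond.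

How high is the saddle point that separates these two structures? Energies are electronic, at B3LYP-D3(BJ)/def2-SVP; the barrier is counted from the minimum at the reactant end of the path; each number in a solvent rests on single points at the gas-phase geometries and is set against the gas phase; 0.5 kcal/mol or less counts as about the same. The calculation gives this silyl transfer a barrier of 19.2 kcal/mol in the gas phase. The conductor-like model raises the barrier by 0.2 kcal/mol in acetonitrile and raises it by 0.1 kcal/mol in toluene: both count as about the same as in the gas phase. SMD lowers the barrier by 0.3 kcal/mol in acetonitrile and lowers it by 0.1 kcal/mol in toluene: both count as about the same as in the gas phase. For each solvent the two continuum models, the conductor-like one and SMD, give barriers within 0.5 kcal/mol of each other. By charge is meant the IAO charge. The labelled atoms are the nitrogen N1, the oxygen O6, the silicon Si7 and the carbon C8, and at them Si7-O6 forms, Si7-N1 breaks, N1-C8 rises to a double bond and C8-O6 drops to a single bond. Signs aside, the labelled atoms bear about as much charge at the transition state as at the reactant end of the path. Take 100 steps computed alike whose labelled atoms bear about as much charge, signs aside, at the transition state: acetonitrile in the conductor-like model lowers the barrier in 48 of them, leaves it about the same in 35 and raises it in 17; this step is among the 35 with about the same barrier; in SMD acetonitrile leaves this step's barrier about the same.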